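The first molecule, `C/[N:8]=[N+:9](\C)[N-:3]C(=O)C(F)(F)F`, holds a chain of three nitrogens. N8 at one end carries a methyl group and is drawn double-bonded to N9, the middle atom, which carries a second methyl group and the formal positive charge. N3 at the other end carries the formal negative charge and a carbonyl group, and the carbonyl carbon bears a trifluoromethyl group. The second molecule, `[CH:2]#[CH:4]`, is two carbons, C2 and C4, joined by a triple bond, each with one hydrogen and no other group.

The whole step is drawn as `C/[N:8]=[N+:9](\C)[N-:3]C(=O)C(F)(F)F.[CH:2]#[CH:4]>>C[N:8]1[N:9](C)[N:3](C(=O)C(F)(F)F)[CH:4]=[CH:2]1`. As drawn, from left to right, this step is a 1,3-dipolar cycloaddition of an azimine to an alkyne.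

The two ends of the nitrogen chain each take one carbon: N8-C2 forms and N3-C4 forms. N8-N9 drops to a single bond, and C2-C4 is drawn as a double bond in the product. A five-membered ring closes from N8, N9, N3, C4 and C2. All three ring nitrogens of the product carry a group, methyl on N8 and N9 and the carbonyl group on N3, and the drawing has no formal charge left. The new bond at N8 stands next to a methyl group, and the new bond at N3 stands next to the carbonyl group.

Where the path crosses between the two sides, at the saddle point, the reacting atoms form a ring of five atoms. That saddle point and the minima on both sides were optimised at B3LYP-D3(BJ)/def2-SVP, and every other level here is a single point on those geometries. How high is the barrier, and how far does its number differ from level to level? Barriers are counted from the separated molecules; unless something else is named they are given in electronic energy, in the gas phase, at B3LYP-D3(BJ)/def2-SVP.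

What does a move to another level do to the barrier? The first level to take has the same functional with another basis set, and there going from B3LYP-D3(BJ)/def2-SVP to B3LYP-D3(BJ)/def2-TZVP//B3LYP-D3(BJ)/def2-SVP, in electronic energy in the gas phase, raises the barrier, counted from the separated molecules, by 5.0 kcal/mol. The next two levels have another functional. For the first of them, going from B3LYP-D3(BJ)/def2-SVP to ωB97X-D/6-311+G(d,p)//B3LYP-D3(BJ)/def2-SVP, in electronic energy in the gas phase, raises the barrier, counted from the separated molecules, by 6.0 kcal/mol. For the second, going from B3LYP-D3(BJ)/def2-SVP to ωB97X-D/def2-TZVP//B3LYP-D3(BJ)/def2-SVP, in electronic energy in the gas phase, raises the barrier, counted from the separated molecules, by 7.8 kcal/mol.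

With the shifts settled, what are the barriers themselves? On the geometries optimised at B3LYP-D3(BJ)/def2-SVP, the saddle point's and those of the minima on both sides, the barrier in electronic energy above the separated molecules in the gas phase comes to 6.5 kcal/mol at B3LYP-D3(BJ)/def2-SVP, 5.5 kcal/mol at B3LYP-D3(BJ)/6-31G(d), 11.6 kcal/mol at B3LYP-D3(BJ)/def2-TZVP, 12.6 kcal/mol at ωB97X-D/6-311+G(d,p) and 14.3 kcal/mol at ωB97X-D/def2-TZVP.

There remains the other end of the path: how far do the product and the separated molecules lie apart? The step comes with a -64.6 kcal/mol reaction energy in electronic energy between the separate, relaxed molecules of the two sides at B3LYP-D3(BJ)/def2-SVP in the gas phase. Next stands a -64.3 kcal/mol reaction energy in electronic energy between the separate, relaxed molecules of the two sides at B3LYP-D3(BJ)/6-31G(d)//B3LYP-D3(BJ)/def2-SVP in the gas phase, and then a -55.1 kcal/mol reaction energy in electronic energy between the separate, relaxed molecules of the two sides at B3LYP-D3(BJ)/def2-TZVP//B3LYP-D3(BJ)/def2-SVP in the gas phase. The two remaining levels give a -61.8 kcal/mol reaction energy in electronic energy between the separate, relaxed molecules of the two sides at ωB97X-D/6-311+G(d,p)//B3LYP-D3(BJ)/def2-SVP in the gas phase and a -60.9 kcal/mol reaction energy in electronic energy between the separate, relaxed molecules of the two sides at ωB97X-D/def2-TZVP//B3LYP-D3(BJ)/def2-SVP in the gas phase.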